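Question: what path does the step `Clc1ccccc1-[n:1]1[n:2][cH:3][n:8][n:5]1>>Clc1ccccc1[N-:1][N+:2]#[CH:3].[N:8]#[N:5]` take, and how high is its barrier?

N1 carries the chloroaryl ring, and the chlorine sits on the ring carbon next to the one bonded to N1. C3 carries the only hydrogen of the five-membered ring. N1 is bonded to N2 and N5, C3 to N2 and N8, and N5 to N8. Two bonds break, C3-N8 and N1-N5. N5 and N8 leave as `N#N`, while N1, N2 and C3 stay on the aryl ring in `C#[N+][N-]c1ccccc1Cl`. The step drawn here, read from left to right, is a loss of dinitrogen from a 2-substituted tetrazole to a nitrile imine.

The forecaster judged tetrazoles thermally robust, and it expected a barrier to match. The forecaster reasoned that N1 could take up the developing negative charge, and it expected N1-N5 to stretch first with C3-N8 following. The forecaster reasoned that loss of C3-N8 would complete the triple bond between N2 and C3 only after charge had built at N1. The forecaster concluded that a discrete intermediate would lack the stabilisation it needed, and it pictured a single concerted stage through one transition state. The forecaster argued that the ring opening should still be incomplete when the energy crested, and it expected a central transition state.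

Now to the calculation. Here the level is B3LYP-D3(BJ)/def2-SVP in the gas phase, energies are told in electronic energy and a barrier is measured from the minimum at the reactant end of the path, save where something else is named. Bond orders are Wiberg bond orders in the IAO basis and charges are IAO charges.

For N1-N5 and C3-N8, the point at 49% of the stretch of the path in which the bonds change has an electronic energy at B3LYP-D3(BJ)/def2-SVP in the gas phase of 30.5 kcal/mol above the minimum at the reactant end of the path, with 1.44 Å for C3-N8 (bond order 1.05), 2.17 Å for N1-N5 (0.44).

Which of the two bonds changes ahead of the other? The blind forecast that N1-N5 would change before C3-N8 along the path holds: along the path C3-N8 lags behind N1-N5. N1-N5 is half changed at 30% of the stretch of the path in which the bonds change, and C3-N8 is half changed at 62% of that stretch.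

Where does the transition state lie? The transition state comes at 66% of that stretch. The blind forecast that the transition state would be central does not hold: early or late is judged here by the bond orders: on average the two breaking bonds have come 70% of their way at the transition state (early under 40%, late over 60%), which makes it late; the place on the way, in per cent of the stretch, is a second measure.

How high is the crest? The calculation gives a barrier that comes to 46.4 kcal/mol in electronic energy above the minimum at the reactant end of the path at ωB97M-V/def2-TZVP//B3LYP-D3(BJ)/def2-SVP in the gas phase. The path itself has a barrier that comes to 37.2 kcal/mol in electronic energy above the minimum at the reactant end of the path at B3LYP-D3(BJ)/def2-SVP in the gas phase. The blind forecast of 44.0 kcal/mol for the barrier in electronic energy above the minimum at the reactant end of the path at B3LYP-D3(BJ)/def2-SVP in the gas phase proved 6.8 kcal/mol too high.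

Now the shape of the path. The blind forecast that the path would run in one stage does not hold: the path runs in two stages through a single transition state, with no minimum between them.

Beyond the transition state, for N1-N5 and C3-N8, the point at 97% of the stretch of the path in which the bonds change has an electronic energy at B3LYP-D3(BJ)/def2-SVP in the gas phase of 25.3 kcal/mol above the minimum at the reactant end of the path, with 2.36 Å for C3-N8 (bond order 0.10), 2.47 Å for N1-N5 (0.07). At 97% of that stretch the path is not yet at its end: the energy there lies 8.8 kcal/mol above the minimum at the product end of the path. Overall the step shows a reaction energy that comes to 16.5 kcal/mol in electronic energy between the minima at the two ends of the path at B3LYP-D3(BJ)/def2-SVP in the gas phase.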